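`C[Si](C)(C)O[C:3]1=[C:8](Cl)[CH2:7][O:1][C:4](=O)[CH2:2]1`

Notes to self on this one. C3 carries the trimethylsilyloxy group, C8 carries the chlorine, and a double bond joins those two carbons. C4 is the carbonyl carbon, bonded to the methylene C2 and to the ring oxygen O1, and O1 is bonded to the methylene C7. The ring as drawn has six members. The step: `C[Si](C)(C)O[C:3]1=[C:8](Cl)[CH2:7][O:1][C:4](=O)[CH2:2]1>>C[Si](C)(C)O[C:3]([C:8](Cl)=[CH2:7])=[CH2:2].O=[C:4]=[O:1]`. The step drawn here, read from left to right, is a retro-hetero-Diels-Alder loss of carbon dioxide from a 3,6-dihydro-2-pyranone to a diene. Reading the two sides against each other, C2-C4 and C7-O1 break, C2-C3 and C8-C7 rise to double bonds, O1-C4 rises to a double bond, and C3-C8 drops to a single bond.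

Now what one would expect from the structures alone. The forecaster reasoned that both sigma bonds would be far along in breaking before the new pi bonds were complete. The forecaster argued that the oxygen on C3 should stabilize positive character on the allylic fragment if the C7-O1 bond led, and that the departing carboxylate-like fragment should take up the negative character. The chlorine on C8 sits on the middle carbon of the allylic fragment, where it mainly withdraws electrons inductively, so the forecaster was probably mistaken in arguing that it should add a further stabilization of that cation. The forecaster concluded that this polarization would pull the barrier below that of an unsubstituted ring of this type. The forecaster reasoned that carbon dioxide and the conjugation of the diene should drive the step, and that the two lost sigma bonds and the ester stabilization should offset part of that. The forecaster expected the step to be moderately downhill on electronic energy alone.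

For the calculation's side, what follows is electronic energy at ωB97M-V/def2-TZVP on geometries from B3LYP-D3(BJ)/def2-SVP in the gas phase wherever nothing else is named, with each barrier counted from the reactant at its lowest located minimum. The calculation gives a barrier of 37.1 kcal/mol in electronic energy above the reactant at its lowest located minimum at ωB97M-V/def2-TZVP//B3LYP-D3(BJ)/def2-SVP in the gas phase. Concerning that climb, the blind forecast of 36.0 kcal/mol for the barrier in electronic energy above the reactant at its lowest located minimum at ωB97M-V/def2-TZVP//B3LYP-D3(BJ)/def2-SVP in the gas phase came out 1.1 kcal/mol too low, which counts as a hit. The minimum at the reactant end of the path is a starting point of its own, and from there the count stands at a barrier of 37.1 kcal/mol in electronic energy above the minimum at the reactant end of the path at ωB97M-V/def2-TZVP//B3LYP-D3(BJ)/def2-SVP in the gas phase.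

What do other levels make of the same geometries? With the saddle point and the minima on both sides kept as optimised at B3LYP-D3(BJ)/def2-SVP, the barrier in electronic energy above the reactant at its lowest located minimum in the gas phase comes to 32.5 kcal/mol at B3LYP-D3(BJ)/def2-SVP, 30.6 kcal/mol at B3LYP-D3(BJ)/6-31G(d), 34.1 kcal/mol at ωB97X-D/6-311+G(d,p), 38.7 kcal/mol at ωB97X-D/def2-SVP and 37.1 kcal/mol at ωB97M-V/def2-TZVP. Taking the levels in turn against the one that made the geometries, in electronic energy in the gas phase, the change from B3LYP-D3(BJ)/def2-SVP to B3LYP-D3(BJ)/6-31G(d)//B3LYP-D3(BJ)/def2-SVP lowers the barrier, counted from the reactant at its lowest located minimum, by 1.9 kcal/mol. Next, in electronic energy in the gas phase, the change from B3LYP-D3(BJ)/def2-SVP to ωB97X-D/6-311+G(d,p)//B3LYP-D3(BJ)/def2-SVP raises the barrier, counted from the reactant at its lowest located minimum, by 1.5 kcal/mol. With the basis set of the geometries kept, in electronic energy in the gas phase, the change from B3LYP-D3(BJ)/def2-SVP to ωB97X-D/def2-SVP//B3LYP-D3(BJ)/def2-SVP raises the barrier, counted from the reactant at its lowest located minimum, by 6.1 kcal/mol.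

Solvent comes last. For acetonitrile, going from the gas phase to a conductor-like polarizable continuum model of acetonitrile at B3LYP-D3(BJ)/def2-SVP, in electronic energy, lowers the barrier, counted from the reactant at its lowest located minimum, by 4.9 kcal/mol; with the second model, going from the gas phase to the SMD (solvation model based on density) continuum model of acetonitrile at B3LYP-D3(BJ)/def2-SVP, in electronic energy, lowers the barrier, counted from the reactant at its lowest located minimum, by 4.1 kcal/mol. Then, going from the gas phase to a conductor-like polarizable continuum model of toluene at B3LYP-D3(BJ)/def2-SVP, in electronic energy, lowers the barrier, counted from the reactant at its lowest located minimum, by 2.6 kcal/mol; after that, going from the gas phase to the SMD (solvation model based on density) continuum model of toluene at B3LYP-D3(BJ)/def2-SVP, in electronic energy, lowers the barrier, counted from the reactant at its lowest located minimum, by 1.6 kcal/mol.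

Now where the step leads. The path ends with a reaction energy of -0.5 kcal/mol in electronic energy between the minima at the two ends of the path at ωB97M-V/def2-TZVP//B3LYP-D3(BJ)/def2-SVP in the gas phase. The same path shows a reaction energy of -1.0 kcal/mol in electronic energy between the minima at the two ends of the path at B3LYP-D3(BJ)/def2-SVP in the gas phase. The products come to a reaction energy of 1.1 kcal/mol in electronic energy between the separate, relaxed molecules of the two sides at ωB97M-V/def2-TZVP//B3LYP-D3(BJ)/def2-SVP in the gas phase. The blind forecast of -14.0 kcal/mol for the reaction energy in electronic energy between the separate, relaxed molecules of the two sides at ωB97M-V/def2-TZVP//B3LYP-D3(BJ)/def2-SVP in the gas phase came out 15.1 kcal/mol too low.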